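Seeing `C[C:9](Cl)=[C:2]=O.CC(C)[CH:8]=[C:6]=O>>CC(C)[C@@H:8]1[C:2](=O)[C@@:9](C)(Cl)[C:6]1=O`, the forecaster thought of two ketenes meeting across their carbon-carbon double bonds to give a four-membered ring with its two carbonyl groups on opposite corners.

As drawn, from left to right, this step is a [2+2] cycloaddition of two ketenes to a cyclobutane-1,3-dione. Partner A is `C[C:9](Cl)=[C:2]=O`, which bears C2 and C9, and partner B is `CC(C)[CH:8]=[C:6]=O`, which bears C6 and C8.

As drawn, C9 carries the methyl group and the chlorine and is double-bonded to C2, the central carbon of partner A. C8 carries the isopropyl group and a hydrogen and is double-bonded to C6, the central carbon of partner B. Two bonds form, C9-C6 and C2-C8, and each joins the outer carbon of one partner to the central carbon of the other. C9-C2 drops to a single bond, and so does C8-C6.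

The forecaster reasoned that each outer carbon should act as the nucleophile and each central carbon as the electrophile. It reasoned that the chlorine on C9 should withdraw electron density, which would make C2 the more electrophilic central carbon and C9 the poorer nucleophile. The isopropyl group on C8 was thought to release electrons, and that should leave C8 as the better nucleophile. The forecaster concluded that C2-C8 should lead at the transition state, and it expected C9-C6 to lag at a long separation with hardly any bonding. The forecaster judged that the transition state should be central because one bond would be substantially formed and the other hardly at all. It also reasoned that the ketene carbonyls would have to bend significantly while the second bond was still loose. The forecaster reasoned that ketenes bearing alkyl and halogen groups should react readily with one another, and it based its expected barrier on that.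

The discussion now turns to the calculation, taking the geometry of the transition state, then bond orders and charges, then the energies.

The optimised structure has a C9-C6 distance of 1.82 Å at the transition state. The forecast of 2.60 Å for C9-C6 is 0.78 Å longer than the calculated value. The same structure has a C2-C8 distance of 2.74 Å. The forecast of 1.98 Å for C2-C8 is 0.76 Å shorter than the calculated value. The finished ring has a C9-C6 distance of 1.56 Å at the product end of the path and a C2-C8 distance of 1.54 Å.

How far have the bonds come? By bond order is meant the Wiberg bond order in the IAO basis, by charge the IAO charge. On that measure the saddle point has a bond order of 0.55 for C9-C6 at the transition state and a bond order of 0.10 for C2-C8. The drawn double bonds of the two partners stand at a bond order of 1.26 for C9-C2 and a bond order of 1.53 for C8-C6. C9-C6 has made 60% of its change in bond order, and C2-C8 has made 10% of its change in bond order. On average the two forming bonds stand at 35% of their change in bond order, and the structure has a synchronicity of 0.28 at the transition state. The blind forecast that the transition state would be central does not hold: the transition state is early. Along the path the bonds change in one stage, and along the path C2-C8 lags behind C9-C6.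

Charge passes between the partners as well: partner A has given up 0.33 e of charge at the transition state, and partner B has taken up 0.33 e of charge at the transition state. Atom by atom, the path starts with -0.19 e on C9 at the reactant end of the path and comes to -0.09 e on C9 at the transition state. At the other end of the forming bond it starts with 0.42 e on C6 at the reactant end of the path and comes to 0.30 e on C6 at the transition state.

The energies remain, and what follows is electronic energy at B3LYP-D3(BJ)/def2-SVP in the gas phase wherever nothing else is named, with each barrier counted from the separated molecules. Among the frontier orbitals of the two partners, the gap from the HOMO of partner A to the LUMO of partner B, 5.3 eV, is larger than the gap from the HOMO of partner B to the LUMO of partner A, 4.3 eV. For the step as a whole the calculation has a -36.1 kcal/mol reaction energy in electronic energy between the separate, relaxed molecules of the two sides at B3LYP-D3(BJ)/def2-SVP in the gas phase. The cost of bringing the partners into their shapes at the saddle point is divided unequally: the electronic distortion energy of partner A at B3LYP-D3(BJ)/def2-SVP in the gas phase, 11.3 kcal/mol, is smaller than that of partner B, 24.1 kcal/mol. Set against that cost stands an electronic interaction energy of -21.3 kcal/mol between the two distorted partners at the transition state at B3LYP-D3(BJ)/def2-SVP in the gas phase. The climb itself comes out as a barrier in electronic energy above the separated molecules at B3LYP-D3(BJ)/def2-SVP in the gas phase that comes to 14.1 kcal/mol. The blind forecast of 22.0 kcal/mol for the barrier in electronic energy above the separated molecules at B3LYP-D3(BJ)/def2-SVP in the gas phase lies 7.9 kcal/mol over the calculated value.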